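What has to change in `[N:5]1(CC(=CCC1)C(=O)OC)CCC(=O)N1C2(CCC1)CCCCC2.[CH3:6][Br:7]>>COC(=O)C1=CCC[N@+:5](CCC(=O)N2CCCC23CCCCC3)([CH3:6])C1.[Br-:7]`, and how high is the barrier?

Two bonds change: N5-C6 forms and C6-Br7 breaks. Let us read the drawn structures carefully. The substrate holds a six-membered ring with one nitrogen and one carbon-carbon double bond, and a methyl ester group sits on that double bond. N5 is the ring nitrogen. It bears three carbon groups: two ring carbons and a chain of two methylene units that ends in an amide. The amide nitrogen belongs to a five-membered ring, and that ring shares one carbon with a cyclohexane ring. C6 is the carbon of the bromomethane, bonded to Br7 and three hydrogens. In the product, N5 bears four carbon groups and a formal positive charge, and Br7 is a bromide ion.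

As drawn, the step is a displacement of halide from an alkyl halide by a tertiary amine.

How far apart are the reacting atoms at the saddle point? The optimised structure shows lengths of 1.96 Å for N5-C6 and 2.47 Å for C6-Br7 in the transition state. The two other pictures carry a C6-Br7 distance of 1.94 Å at the path's start and an N5-C6 distance of 1.50 Å at the path's end. Do the three reacting atoms lie in a line? The saddle point has an angle N5-C6-Br7 of 176° in the transition state.

Now for the bonding, where GFN2-xTB provided charges and Wiberg bond orders. What do the two changing bonds look like in those terms? The saddle point shows N5-C6 with a bond order of 0.38 at the transition state and C6-Br7 with a bond order of 0.55. And which partner gives electrons? Here the substrate has given up charge at the transition state, and the bromomethane has taken up charge at the transition state.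

That leaves your second question, the height.

Both energies and geometries come from the neural network potential OrbMol v2.

For the energies, barriers start from the two partners' complex, as gas-phase free energy (298 K, 1 atm, low modes treated after Grimme), except where stated. The calculation gives this step a 28.7 kcal/mol barrier. The path was traced from one initial conformer. The potential mimics ωB97M-V with def2-TZVPD.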